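The diene `[CH2:4]=[CH:5][C:3](=[CH2:6])Br` carries a bromine on the inner carbon C3, which lies between the methylene end C6 and the carbon C5; C5 is joined to the other methylene end, C4. In the second molecule, `O=C/[CH:2]=[CH:1]/Cl`, the aldehyde group stands on C2 and a chlorine on C1. The labelled reaction is `Br[C:3]([CH:5]=[CH2:4])=[CH2:6].O=C/[CH:2]=[CH:1]/Cl>>O=C[C@@H:2]1[CH2:6][C:3](Br)=[CH:5][CH2:4][C@H:1]1Cl`. C4-C1 forms and C6-C2 forms, so a six-membered carbon ring closes. C4-C5, C3-C6 and C1-C2 each drop to a single bond, while C5-C3 rises to a double bond. In the product the bromine therefore stands on the ring's remaining double bond. At the saddle point the reacting atoms form a ring of six atoms, in the endo shape with the aldehyde's carbonyl group s-cis to the reacting C1-C2 double bond.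

The forecaster reasoned that an aldehyde and a chlorine on the alkene should make it a willing partner for the diene. It reasoned that the chlorine on C1 would get in the way of the new bond there, and that the bromine would take some electron density from the diene. The barrier was therefore expected to lie slightly above that of the parent pair without halogens. For the reaction energy, the forecaster argued that trading two pi bonds for two sigma bonds should outweigh the conjugation given up in both molecules, and that the halogens would change this balance only slightly.

A convention comes before any energy: unless something else is named, an energy here is an electronic energy at ωB97M-V/def2-TZVP on geometries from B3LYP-D3(BJ)/def2-SVP in the gas phase, and a barrier is counted from the separated molecules. For this saddle point the calculation gives a barrier of 18.0 kcal/mol in electronic energy above the separated molecules at ωB97M-V/def2-TZVP//B3LYP-D3(BJ)/def2-SVP in the gas phase. The blind forecast of 19.0 kcal/mol for the barrier in electronic energy above the separated molecules at ωB97M-V/def2-TZVP//B3LYP-D3(BJ)/def2-SVP in the gas phase came out 1.0 kcal/mol too high, which counts as a hit. On the energy of the product side, the blind forecast of -36.0 kcal/mol for the reaction energy in electronic energy between the separate, relaxed molecules of the two sides at ωB97M-V/def2-TZVP//B3LYP-D3(BJ)/def2-SVP in the gas phase came out 12.5 kcal/mol too high.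

The same saddle point carries other values in other kinds of energy. Zero-point energy is the vibrational energy that a molecule keeps even in its lowest state. With this term included, going from electronic energy to electronic energy with zero-point energy at B3LYP-D3(BJ)/def2-SVP in the gas phase raises the barrier, counted from the separated molecules, by 1.8 kcal/mol. As for the thermal terms, going from electronic energy to enthalpy at B3LYP-D3(BJ)/def2-SVP in the gas phase moves the barrier, counted from the separated molecules, by 0.9 kcal/mol, which counts as about the same. The next kind is the free energy, where going from electronic energy to free energy (harmonic, 1 atm) at B3LYP-D3(BJ)/def2-SVP in the gas phase raises the barrier, counted from the separated molecules, by 15.2 kcal/mol. With the low modes treated after Grimme, going from electronic energy to free energy (low modes after Grimme, 1 atm) at B3LYP-D3(BJ)/def2-SVP in the gas phase raises the barrier, counted from the separated molecules, by 15.8 kcal/mol. Changing the standard state as well leads to a barrier of 31.9 kcal/mol in free energy (low modes after Grimme, 1 M) above the separated molecules at ωB97M-V/def2-TZVP//B3LYP-D3(BJ)/def2-SVP in the gas phase.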